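I start with what is drawn. The reactant is `C[CH:7]1[NH:1][CH:4](O)[NH:3]1`, a ring of four atoms in which carbon and nitrogen alternate. C7 carries a methyl group and a hydrogen. C4 carries a hydroxyl group and a hydrogen. N1 and N3 each carry one hydrogen, and each nitrogen is bonded to both ring carbons.

Now the products: `[H]/[N:1]=[CH:4]/O` and `[H]/[N:3]=[CH:7]\C`. The ring has come apart into two pieces. N1 stays with C4 and its hydroxyl group. N3 stays with C7 and its methyl group. So C4-N3 breaks, and C7-N1 breaks. These two bonds sit opposite each other in the ring. The other two ring bonds stay. C4-N1 rises to a double bond. C7-N3 rises to a double bond. All four reacting atoms are the ring atoms themselves, so at the transition state the reacting atoms form a ring of four atoms.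

That leaves me with questions. Do the two breaking bonds go in step, or one after the other? If one after the other, which one, the bond at the methyl-bearing carbon or the bond at the hydroxyl-bearing carbon? Where on the path does the transition state lie? How high is the barrier?

I settle the conventions, then I walk the path. For everything that comes, energies are given in electronic energy at B3LYP-D3(BJ)/def2-SVP in the gas phase, unless something else is named, and a barrier is counted from the minimum at the reactant end of the path. Also, the bond orders are of Wiberg's kind, in the IAO basis.

I begin at the reactant end and look at the two bonds that must break, side by side. In the calculation, 1% into the stretch of the path in which the bonds change, the electronic energy at B3LYP-D3(BJ)/def2-SVP in the gas phase stands at 22.9 kcal/mol above the minimum at the reactant end of the path; C4-N3 is 1.46 Å long (bond order 0.96), C7-N1 is 1.76 Å long (0.87).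

Next I want the top of the path. I keep my eyes on the same two bonds and ask where each one stands when the energy peaks. As for the place of the top, the transition state comes at 34% of the stretch of the path in which the bonds change. There, 34% into the stretch of the path in which the bonds change, the electronic energy at B3LYP-D3(BJ)/def2-SVP in the gas phase stands at 46.5 kcal/mol above the minimum at the reactant end of the path; C4-N3 is 1.51 Å long (bond order 0.86), C7-N1 is 2.30 Å long (0.33).

That brings up the sequence question directly. Computed bond orders decide it: along the path C4-N3 lags behind C7-N1.

I can pin each bond to its own place on the path. On the methyl side, C7-N1 is half changed at 26% of the stretch of the path in which the bonds change. On the hydroxyl side, C4-N3 is half changed at 70% of that stretch.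

Then the height. The path's own top corresponds to a barrier of 46.5 kcal/mol in electronic energy above the minimum at the reactant end of the path at B3LYP-D3(BJ)/def2-SVP in the gas phase. A single-point energy on the same geometries gives a barrier of 47.5 kcal/mol in electronic energy above the minimum at the reactant end of the path at ωB97M-V/def2-TZVP//B3LYP-D3(BJ)/def2-SVP in the gas phase.

One thing remains: the product end. I look at what is left between the two fragments, again through the same two bonds. At the close, 100% into the stretch of the path in which the bonds change, the electronic energy at B3LYP-D3(BJ)/def2-SVP in the gas phase stands at 9.3 kcal/mol above the minimum at the reactant end of the path; C4-N3 is 2.27 Å long (bond order 0.09), C7-N1 is 2.86 Å long (0.01).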